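As someone who makes molecules and reads calculations on the side, I start with the drawing and what sits around the atoms that react. The reaction as drawn is `Clc1cc(Cl)c[n:2]c1.C[C:3](=[O:5])[O:1][OH:7]>>Clc1cc(Cl)c[n+:2]([O-:7])c1.C[C:3]([OH:5])=[O:1]`

In the ring on the left, N2 carries no substituent and has a ring carbon bearing hydrogen on each side. The two chlorines stand on the next ring carbons along, one on each side of the nitrogen. In the other molecule, O7 is the end oxygen: it carries H7 and is bonded to O1. O1 is bonded to C3, and C3 carries a methyl group and the double-bonded O5.

As drawn, from left to right, this step is an oxidation of a pyridine at nitrogen to its N-oxide by a peracid.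

Comparing the two sides, two bonds form, N2-O7 and H7-O5, and two break, O7-H7 and O7-O1. O7 ends up on N2, and H7 ends up on O5. In the acid on the right, O1-C3 gains double-bond character and C3-O5 drops to a single bond.

The saddle point for this change and the minima on both sides were optimised at B3LYP-D3(BJ)/def2-SVP. Those same structures were then taken, unchanged, as single points to B3LYP-D3(BJ)/6-31G(d) and to M06-2X/def2-TZVP. A barrier in a paper always comes with the name of a level. How far apart do the numbers lie for this one saddle point? What does swapping the basis set alone do here, and what does the level do where both parts of the name differ?

The setting, unless another is named: electronic energy, B3LYP-D3(BJ)/def2-SVP, the gas phase, with a barrier measured from the separated molecules.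

Take the level that keeps the name of the functional and swaps the basis set. Going from B3LYP-D3(BJ)/def2-SVP to B3LYP-D3(BJ)/6-31G(d)//B3LYP-D3(BJ)/def2-SVP, in electronic energy in the gas phase, moves the barrier, counted from the separated molecules, by 0.6 kcal/mol: the two values count as about the same. Now take the level where both parts of the name change. Going from B3LYP-D3(BJ)/def2-SVP to M06-2X/def2-TZVP//B3LYP-D3(BJ)/def2-SVP, in electronic energy in the gas phase, raises the barrier, counted from the separated molecules, by 13.8 kcal/mol.

What height does each level give for the barrier itself? With the saddle point and the minima on both sides kept as optimised at B3LYP-D3(BJ)/def2-SVP, the barrier in electronic energy above the separated molecules in the gas phase comes to 16.1 kcal/mol at B3LYP-D3(BJ)/def2-SVP, 16.7 kcal/mol at B3LYP-D3(BJ)/6-31G(d) and 29.9 kcal/mol at M06-2X/def2-TZVP.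

The remaining question is the energy balance between the two sides of the equation, taken in the same order. For the whole step, the calculation gives a -23.0 kcal/mol reaction energy at B3LYP-D3(BJ)/def2-SVP in the gas phase, in electronic energy, between the separate, relaxed molecules of the two sides. Next in that order comes a -19.5 kcal/mol reaction energy at B3LYP-D3(BJ)/6-31G(d)//B3LYP-D3(BJ)/def2-SVP in the gas phase, in electronic energy, between the separate, relaxed molecules of the two sides. The order closes with a -20.8 kcal/mol reaction energy at M06-2X/def2-TZVP//B3LYP-D3(BJ)/def2-SVP in the gas phase, in electronic energy, between the separate, relaxed molecules of the two sides.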